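I have this step in front of me, `CCOC(=O)[C@@H:9]1[CH2:4][C:1](c2ccccc2)=[N:8]1>>CCOC(=O)/[CH:9]=[N:8]\[C:1](c1ccccc1)=[CH2:4]`: which bonds have to be broken and made, and what barrier does the calculation give it?

The one bond to break is C4-C9, and no bond has to be made between atoms that are still apart. The other three bonds in play, C4-C1, N8-C9 and C1-N8, exist already in the reactant and change their order. As drawn, from left to right, this step is a four-electron ring opening of a 1-azetine.

Let us read the left side slowly. The reactant is a four-membered ring, and going round it we meet C1, N8, C9 and C4, with C4 joined back to C1. Its one ring double bond is C1-N8. C1 carries the phenyl group and no hydrogen. C4 is the ring's methylene, with two hydrogens. N8 has no hydrogen and no substituent: its only neighbours are C1 and C9. C9 carries one hydrogen and the ethyl ester group, joined through the carbonyl carbon of that group, and it is the stereocentre of the molecule, drawn with a defined configuration.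

Now the right side. C4-C9 breaks, and the ring is gone: the product is the open chain C4, C1, N8, C9. C4-C1 rises to a double bond, which makes C4 a terminal methylene on the phenyl-bearing C1. C1-N8 drops to a single bond. N8-C9 rises to a double bond, so C9 is no longer a stereocentre and bears its hydrogen and the ester group on an imine carbon. Across that new double bond, the ester group and C1 are drawn cis.

The geometries come from B3LYP-D3(BJ)/def2-SVP; the barriers, electronic energies in the gas phase, count from the reactant at its lowest located minimum. 32.4 kcal/mol at B3LYP-D3(BJ)/def2-SVP, 36.4 kcal/mol at ωB97M-V/def2-TZVP: this step's barrier moves by +4.0 kcal/mol between the two. Among the 328 steps of its class computed alike the median move is +3.7 kcal/mol; between +2.7 kcal/mol and +5.3 kcal/mol lie eight of ten: this step lies inside that span. The barrier at B3LYP-D3(BJ)/def2-SVP with the class's median added came within 1.6 kcal/mol of the barrier at ωB97M-V/def2-TZVP in eight of ten or more of these steps: allow for as much on a next step of the class. Tried on this step: 36.1 kcal/mol expected, 36.4 kcal/mol found at ωB97M-V/def2-TZVP: off by 0.3 kcal/mol, inside the allowance.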